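`CO[B:1](OC)[CH2:5][C:8](c1ccc([N+](=O)[O-])cc1)=[O:4]`

B1-O4 has to be made and B1-C5 has to be broken in `CO[B:1](OC)[CH2:5][C:8](c1ccc([N+](=O)[O-])cc1)=[O:4]>>CO[B:1](OC)[O:4][C:8](c1ccc([N+](=O)[O-])cc1)=[CH2:5]`. The step drawn here, read from left to right, is a 1,3-shift of boron from carbon to oxygen in an alpha-boryl ketone.

Start with the reactant, a neutral molecule with formal charges only inside its nitro group. C5 is a methylene carbon with two hydrogens, joined on one side to B1 and on the other to C8. C8 is the ketone carbon: it carries O4 through a double bond, and its remaining bond goes to a benzene ring. That six-membered ring bears a nitro group para to the ketone carbon. B1 carries two methoxy groups besides C5, which gives boron three bonds as drawn, two to oxygen and one to carbon. O4 is bonded to C8 alone. B1 and O4 share no bond in the reactant; they stand at the two ends of the chain B1, C5, C8, O4.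

The methoxy groups, the benzene ring and the nitro group appear unchanged on both sides of the arrow, and the two hydrogens stay on C5. The changes all lie along that chain of four atoms. B1-O4 forms and B1-C5 breaks. C5-C8 rises to a double bond, and C8-O4 drops to a single bond.

The product has a new boron-oxygen bond and a new carbon-carbon double bond. B1 now bears three oxygens, the two methoxy groups and O4, and no carbon. O4 now links B1 to C8. C5 is now a terminal methylene group, and C8 bears C5, O4 and the benzene ring.

Gas phase, electronic energies, barriers from the reactant at its lowest located minimum; the geometries come from B3LYP-D3(BJ)/def2-SVP. This step's barrier reads 30.0 kcal/mol at B3LYP-D3(BJ)/def2-SVP and 27.8 kcal/mol at ωB97M-V/def2-TZVP, a move by -2.2 kcal/mol. Eight of ten of the 50 steps of its class computed alike show a move between -2.9 kcal/mol and -0.8 kcal/mol, with a median of -1.9 kcal/mol: this step lies inside that span. Add the class's median to a barrier at B3LYP-D3(BJ)/def2-SVP: in eight of ten or more of these steps the sum lay within 1.1 kcal/mol of the barrier at ωB97M-V/def2-TZVP; on a next step of the class allow for as much. For this step too the sum came within the allowance: 28.1 kcal/mol, 0.3 kcal/mol from its barrier at ωB97M-V/def2-TZVP; taken as it is, the barrier at B3LYP-D3(BJ)/def2-SVP misses that at ωB97M-V/def2-TZVP by 2.2 kcal/mol; this step is itself among the 50 steps counted.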